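Start with the groups you can read off the drawing, on and next to the reacting atoms: `CC[S+:8]([CH2:1][CH3:5])[CH-:6]C(C)C>>[CH2:5]=[CH2:1].CC[S:8][CH2:6]C(C)C`. As drawn, from left to right, this step is an alpha',beta elimination of a free sulfonium ylide over five centres, the ylide carbon taking the beta hydrogen, giving an alkene and a sulfide. What does S8 carry in the reactant? You see three carbons: an unlabelled ethyl group, a second ethyl group joined through its methylene carbon C1, and C6. S8 bears the positive charge and C6 the negative one, and C6 also holds one hydrogen and an isopropyl group. Where is the beta hydrogen? It is H5, on the methyl carbon C5 of the labelled ethyl group. Which bonds change? H5-C6 forms, H5-C5 breaks, C1-S8 breaks, and C5-C1 rises to a double bond. What is new in the products? You get ethene from C1 and C5, and a neutral sulfide in which S8 carries two carbons and C6 bears the former H5 as its second hydrogen. One level throughout, B3LYP-D3(BJ)/def2-SVP, gas phase, geometries and harmonic frequencies included; in this class one molecule passes through the saddle point; each barrier is taken from the reactant at its lowest located minimum. A barrier with zero-point energy is the electronic barrier plus the change in the energy that vibrations retain at absolute zero. This step's barrier goes from 10.1 kcal/mol in electronic energy to 8.2 kcal/mol with zero-point energy: by -1.9 kcal/mol. A median correction of -2.2 kcal/mol comes from 62 counted steps of the class; the range -2.4 kcal/mol to -1.9 kcal/mol covers four of five; the step told here lies at the upper end of that range. Once 2.2 kcal/mol was taken off, the electronic barrier came within the margin, 0.3 kcal/mol, of the barrier with zero-point energy in at least four of five counted steps; estimate a further step likewise. Applied here the rule yields 7.9 kcal/mol, the calculation 8.2 kcal/mol; that leaves 0.3 kcal/mol, which is inside the margin. This step's electronic barrier is better taken from ωB97M-V/def2-TZVP, which on the same geometries gives 19.1 kcal/mol.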